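Which bonds have to be made and broken in the step `FC(F)(F)[C:2]([CH:9]=[CH2:5])=[O:8].C1C[CH:6]=[CH:7]1>>FC(F)(F)[C:2]1=[CH:9][CH2:5][C@@H:7]2CC[C@@H:6]2[O:8]1`, and what sits at the reacting atoms as drawn? As drawn, from left to right, this step is a hetero-Diels-Alder reaction of a heterodiene with an alkene.

C5-C7 and O8-C6 have to be made, and neither exists on the left. No bonded pair of atoms comes apart outright. C5-C9, C2-O8 and C7-C6 are each drawn double on the left, and each drops to a single bond, while C9-C2 rises to a double bond. The heterodiene is trifluoromethyl vinyl ketone: O8 is the carbonyl oxygen, and C2 is the carbonyl carbon, which bears the trifluoromethyl group and C9. C9 is joined by its double bond to C5, a methylene end. The alkene is cyclobutene, a four-membered ring in which C6 and C7 are the two doubly bonded carbons, each with one hydrogen, and the other two ring atoms are methylene groups. The product is one bicyclic molecule. Its six-membered ring runs O8, C2, C9, C5, C7, C6 and shares C7-C6 with the four-membered ring. C5 is now a methylene group between C9 and C7. C6 carries O8, C7 carries C5, and each is drawn as a stereocentre with one hydrogen.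

Each reaction energy is taken between the separate, relaxed molecules of the two sides; all energies are electronic energies in the gas phase; one set of geometries, optimised at B3LYP-D3(BJ)/def2-SVP, serves both levels. For this step the calculation gives a reaction energy of -41.2 kcal/mol at B3LYP-D3(BJ)/def2-SVP and of -33.7 kcal/mol at B3LYP-D3(BJ)/def2-TZVP, a shift of +7.5 kcal/mol. Within the class, over 174 counted steps, the same change of level shifts the reaction energy by +7.1 kcal/mol in the median, by +6.6 kcal/mol to +7.9 kcal/mol in eight of ten; among those counted, this step lies inside that span. With a further step of this class in hand, the reaction energy at B3LYP-D3(BJ)/def2-TZVP is estimated as the one at B3LYP-D3(BJ)/def2-SVP plus 7.1 kcal/mol, allowing 0.8 kcal/mol, as far as that span reaches from the median; that margin is on the change of level alone. For this step the rule yields -41.2 kcal/mol plus 7.1 kcal/mol, that is -34.1 kcal/mol; at B3LYP-D3(BJ)/def2-TZVP the calculation gives -33.7 kcal/mol; 0.4 kcal/mol apart, inside the margin.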